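`CS[CH:2]=[C:3]=O.CO[C:9](OC)=[CH2:7]`

On C2 of the ketene `CS[CH:2]=[C:3]=O` sit one hydrogen and a methylthio group, bound through its sulfur, and next to C2 stands C3, which carries the carbonyl oxygen. The alkene `CO[C:9](OC)=[CH2:7]` has two methoxy groups on C9, each bound through its oxygen, and C7 at the other end is a methylene end with two hydrogens. The product as drawn is `CO[C:9]1(OC)[C:3](=O)[C@H:2](SC)[CH2:7]1`. The step drawn here, read from left to right, is a [2+2] cycloaddition of a ketene with an alkene to a cyclobutanone. Two bonds form: C2-C7 joins the sulfur-bearing carbon of the ketene to the methylene end of the alkene, and C3-C9 joins the carbonyl carbon to the carbon with the two methoxy groups. C2-C3 drops to a single bond, and so does C9-C7. The ring of the product has four carbons, with the carbonyl carbon C3 flanked by C2, bearing the methylthio group, and C9, bearing both methoxy groups. C2 keeps one hydrogen and is a stereocentre, drawn with one configuration. The barriers told here are electronic energies, all at B3LYP-D3(BJ)/def2-SVP; a solvent model enters by single points alone, on the geometries optimised in the gas phase; every barrier is taken from the separated molecules. This step's barrier is 20.1 kcal/mol in the gas phase and 19.9 kcal/mol in a conductor-like polarizable continuum model of toluene, and the shift is -0.2 kcal/mol. With 79 steps of this class counted, a median shift of -1.7 kcal/mol is found, and a span of -3.1 kcal/mol to -0.9 kcal/mol for eight of ten; this step is one of the counted; it lies above that span. With a further step of the class in view, its barrier in the gas phase less 1.7 kcal/mol stands for the one in the conductor-like model of toluene, plus or minus 1.4 kcal/mol, the farthest that the span runs from its median; such a margin leaves the continuum model's own error aside; with 1.4 kcal/mol of margin on 1.7 kcal/mol, eight cases of ten share the sign of the shift, while its size runs from -3.1 kcal/mol to -0.9 kcal/mol. Worked through for this step, 20.1 kcal/mol less 1.7 kcal/mol equals 18.4 kcal/mol; the barrier computed in the conductor-like model of toluene is 19.9 kcal/mol; the two lie 1.5 kcal/mol apart, outside the margin; with nothing taken off the gap would be 0.2 kcal/mol: on this step the rule does worse than leaving the barrier as it is. B3LYP-D3(BJ)/def2-SVP puts this step's gas-phase barrier too low: on the same geometries ωB97M-V/def2-TZVP gives 28.8 kcal/mol.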